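`C[C@:9]1(C(F)(F)C(F)(F)F)[CH:7]=[CH:2][CH2:4]1>>C/[C:9](C(F)(F)C(F)(F)F)=[CH:7]/[CH:2]=[CH2:4]`

`C[C@@:9]1(c2cccc([N+](=O)[O-])c2)[CH:7]=[CH:2][CH2:4]1>>C/[C:9](c1cccc([N+](=O)[O-])c1)=[CH:7]/[CH:2]=[CH2:4]`

The two reactions shown share their class: either one, taken from left to right as drawn, is an electrocyclic ring opening of a cyclobutene.

One change separates the two structures: the group on C9 is pentafluoroethyl in the pentafluoroethyl member and 3-nitrophenyl in the 3-nitrophenyl member. Left-hand side, both members: a four-membered carbon ring with one double bond and one quaternary carbon that bears a methyl group besides the changed group. Ring order by label: C9, C7, C2, C4, with the double bond between C7 and C2 and C4 as the methylene carbon. Right-hand side, both members: an open chain of those four carbons with two double bonds, and C4 is its methylene end. C9-C4 breaks, and the ring is gone. C9-C7 rises to a double bond. C2-C4 rises to a double bond. C7-C2 drops to a single bond. The changed group sits directly on C9, an atom whose bonds change, on both sides of each reaction. In the pentafluoroethyl member it is attached through its difluorinated carbon, with the trifluoromethyl end bonded to that carbon. In the 3-nitrophenyl member it is attached through a carbon of the benzene ring, and the nitro group stands meta to that attachment.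

The same structures, optimised at B3LYP-D3(BJ)/def2-SVP, are used for both kinds of energy, and the harmonic frequencies come from that level; a reaction energy is, for both members, the difference between the reactant and the product, each at its lowest located minimum, left-hand side subtracted from right-hand side; a difference of 1.0 kcal/mol or less is too close to call; above that, the lower reaction energy is the more negative or less positive one; only the kind of energy changes; level and medium stay B3LYP-D3(BJ)/def2-SVP and the gas phase; each free energy is that of ideal gases at 1 atm and 298.15 K. For the reaction energy in electronic energy the calculation returns -10.8 kcal/mol for the pentafluoroethyl member and -15.0 kcal/mol for the 3-nitrophenyl member; the 3-nitrophenyl member's reaction energy is the lower of the two, by 4.2 kcal/mol. In free energy the pentafluoroethyl member shows a reaction energy of -12.2 kcal/mol, the 3-nitrophenyl member one of -16.9 kcal/mol; the difference comes to 4.7 kcal/mol, and the lower value belongs to the 3-nitrophenyl member. On paper, the 3-nitrophenyl member's reaction forwards and the pentafluoroethyl member's backwards add up to an exchange, whose energy is the 3-nitrophenyl member's reaction energy less the pentafluoroethyl member's. Between electronic energy and free energy the shifts in reaction energy are -1.4 kcal/mol for the pentafluoroethyl member, -1.9 kcal/mol for the 3-nitrophenyl member; the difference reads -4.2 kcal/mol in electronic energy and -4.7 kcal/mol in free energy and so changes by 0.5 kcal/mol. Within the class (177 counted pairs from 120 reactions), 0.4 kcal/mol is the median size of a difference's change, 1.2 kcal/mol that of a reaction energy's shift; in eight pairs out of ten the change is 0.7 kcal/mol or less; 114 pairs can be ranked in electronic energy, and in free energy the ranking is unchanged in 108, reversed in none and lost, as too close, in 6; this pair was itself counted for the class. On a further pair from this class, the difference in electronic energy serves as the estimate in free energy, to within 0.7 kcal/mol eight times out of ten; the ranking is kept in 108 of 114 ranked pairs; a difference changes by 0.4 kcal/mol in the median, a reaction energy on its own shifts by 1.2 kcal/mol: at least twice as much; the counts compare one setting with the other and give no verdict on the harmonic treatment. This pair: a change of 0.5 kcal/mol in the difference, within the 0.7 kcal/mol that covers eight pairs in ten; and the 3-nitrophenyl member keeps the lower reaction energy from electronic energy to free energy.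

How often such an estimate holds was counted on some computed cases of the class; for further cases it may hold less often.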